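Let us put the step on the board and look at it for a while: `C[C:7]([O:2][C:9](N1c2ccncc2S(=O)(N[C@H]1CCC)=O)=[O:5])(C)[CH3:1]>>[C@H]1(CCC)N(c2c(S(=O)(N1)=O)cncc2)[C:9]([OH:5])=[O:2].[CH2:1]=[C:7](C)C`.

The forecaster pictured one concerted, ring-shaped step on seeing these structures. Read left to right, the step is a loss of isobutene from a tert-butyl carbamate.

Let us read the drawing ourselves. In the reactant, C7 carries O2 and three carbons, and one of those carbons is C1, the methyl carbon that bears H1. O2 sits on C9, C9 carries the carbonyl oxygen O5, and C9 is joined to the ring nitrogen. In the products, the former H1 sits on O5, and C7 and C1 share a double bond. So O5-H1 forms, and O2-C7 and C1-H1 break. Across the same drawing C9-O5 turns into a single bond, C9-O2 turns into a double bond and C7-C1 turns into a double bond.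

The forecaster reasoned that a tertiary C7 would stabilise positive charge very well. The transition state should therefore be strongly asynchronous and ion-pair-like. A tert-butyl cation-like fragment would sit tightly bound to a developing carbamate anion. O2-C7 should be very long at that point. O5 would then collect a hydrogen made acidic by the cationic centre, and C1-H1 should be stretched only moderately. The forecaster judged that the electron-poor pyridine ring would reduce the donation of the nitrogen lone pair into the carbonyl. That should make the departing group a better leaving group, but it should also make O5 less basic. The forecaster expected these two effects to offset each other in part. In the gas phase nothing would stabilise the charge separation, and the forecaster reasoned that this would keep the barrier from dropping.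

Now to the calculation. OrbMol v2 (a neural network potential) yielded the coordinates and energies. The potential was trained to match ωB97M-V in def2-TZVPD. A small network taught on like steps at the potential's target DFT level adjusted the electronic energies and left the geometries unchanged. Throughout, numbers mean gas-phase free energy (Grimme's treatment of low modes, 298 K, 1 atm), counted from the minimum on the reactant side.

In the reactant we find O2-C7 of length 1.47 Å at the path's reactant end and a C1-H1 distance of 1.09 Å at the path's reactant end. Turning to the transition state, the computed structure shows an O2-C7 length of 2.25 Å at the saddle point. The guess of 2.35 Å for O2-C7 is 0.10 Å longer than the calculated value. Now the hydrogen: the same structure shows C1-H1 of length 1.24 Å at the saddle point. The guess of 1.27 Å for C1-H1 is 0.03 Å longer than the calculated value. The receiving oxygen shows O5-H1 of length 1.44 Å at the transition state, and the product has O5-H1 at 0.98 Å at the path's end.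

We turn to the bonding, where the bond orders are Wiberg values, from GFN2-xTB. The transition state has O5-H1 with a bond order of 0.25 at the saddle point, O2-C7 with a bond order of 0.16 and C1-H1 with a bond order of 0.56. Around C9 and C7 we see C9-O5 with a bond order of 1.40, C9-O2 with a bond order of 1.47 and C7-C1 with a bond order of 1.36.

Last, the energies. For the step as drawn, the calculation returns a 7.6 kcal/mol reaction energy, from the first minimum to the last, where the products stay together as one complex. The transition state comes with a barrier of 33.2 kcal/mol. The blind guess of 34.0 kcal/mol for the barrier lies 0.8 kcal/mol over the calculated value. The path started from a single initial conformer. The correction enters the electronic energy only, and the thermal terms are the potential's own.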